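Start with what you can read off the drawing. Here are the two molecules, with their reacting atoms labelled: `[CH2:7]=[CH:9][CH:2]=[CH2:4]` and `O=C[C:3](F)=[CH2:8]`. One is the diene, a four-carbon chain with methylene ends at C7 and C4 and two inner carbons, C9 and C2, each carrying one hydrogen. The other is the dienophile. What sits on its reacting double bond? C8 is a bare methylene end, and C3 carries two groups, a fluorine atom and a formyl group. So one carbon of that double bond bears nothing but hydrogens, and the other bears no hydrogen at all.

Now draw what must happen: `[CH2:7]=[CH:9][CH:2]=[CH2:4].O=C[C:3](F)=[CH2:8]>>O=C[C@:3]1(F)[CH2:4][CH:2]=[CH:9][CH2:7][CH2:8]1`. Two bonds form, C7-C8 and C4-C3, and a ring of six atoms closes. C9-C2 rises to a double bond. C7-C9 drops to a single bond, C2-C4 drops to a single bond, and C8-C3 drops to a single bond. The fluorine atom and the formyl group both stay on C3, which ends up bonded to four different groups.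

Do the two paths differ in their bonds? They share all of them, and you tell them apart by name. The exo path is drawn ending in `O=C[C@:3]1(F)[CH2:4][CH:2]=[CH:9][CH2:7][CH2:8]1`, the endo path in `O=C[C@@:3]1(F)[CH2:4][CH:2]=[CH:9][CH2:7][CH2:8]1`, but these two products are mirror images, and each path gives both. On the endo path the formyl group points towards the diene's two inner carbons, and on the exo path it points away from them. Both transition states are s-cis: the carbonyl oxygen stands on the same side of its bond to C3 as the double bond C8-C3.

What would you expect from this alone? Here is a blind forecast. The forecaster pictured the carbonyl group of the endo path lying over C2 and C9. The forecaster reasoned that its pi system could overlap there with the developing pi system of the diene. The forecaster argued that an electrostatic contact with the diene face would help as well. The forecaster thought that the fluorine on the exo path would have no such pi system to offer and that its lone pairs would repel the diene. The forecaster expected that the endo path would have the lower barrier.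

The setting, unless another is named: electronic energy, ωB97M-V/def2-TZVP//B3LYP-D3(BJ)/def2-SVP, the gas phase, with a barrier measured from the separated molecules. The blind forecast that the endo path would have the lower barrier does not hold: the barrier in electronic energy above the separated molecules at ωB97M-V/def2-TZVP//B3LYP-D3(BJ)/def2-SVP in the gas phase on the endo path, 17.3 kcal/mol, and that on the exo path, 17.6 kcal/mol, are about the same.

How wide is the gap between the two? In the calculation, the barrier in electronic energy above the separated molecules at ωB97M-V/def2-TZVP//B3LYP-D3(BJ)/def2-SVP in the gas phase of the exo path and that of the endo path lie 0.3 kcal/mol apart, which counts as about the same. The endo path and the exo path lie too close to name a winner.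

What does the method that built the geometries give for each barrier? Here the calculation shows a barrier on the exo path of 10.5 kcal/mol in electronic energy above the separated molecules at B3LYP-D3(BJ)/def2-SVP in the gas phase. Beside it stands a barrier on the endo path of 9.6 kcal/mol in electronic energy above the separated molecules at B3LYP-D3(BJ)/def2-SVP in the gas phase.

Now walk up to the saddle points themselves. At each of them the reacting atoms form a ring of six atoms. To look closer, you need a measure of bonding. The bond orders are of Wiberg's kind, in the IAO basis, at B3LYP-D3(BJ)/def2-SVP.

Where do the two saddle points stand along their paths? The transition state is early in both paths. Which of the two new bonds has come further? C7-C8 is further along than C4-C3 at the exo transition state. Turn to the other path: at the endo transition state, C7-C8 is further along than C4-C3. Can you tell the two saddle points apart by these measures? The two paths are about the same in the mean share of their change in bond order that the two forming bonds have made, the share of its change in bond order that C7-C8 has made, the share of its change in bond order that C4-C3 has made and the synchronicity, all at the transition state.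

What about the far end of each path, the two products with their six-membered ring? For the exo product, next comes a reaction energy of -49.5 kcal/mol in electronic energy between the separate, relaxed molecules of the two sides at ωB97M-V/def2-TZVP//B3LYP-D3(BJ)/def2-SVP in the gas phase on the exo path. For the endo product, the calculation has a reaction energy of -49.5 kcal/mol in electronic energy between the separate, relaxed molecules of the two sides at ωB97M-V/def2-TZVP//B3LYP-D3(BJ)/def2-SVP in the gas phase on the endo path. Set side by side, the reaction energy in electronic energy between the separate, relaxed molecules of the two sides at ωB97M-V/def2-TZVP//B3LYP-D3(BJ)/def2-SVP in the gas phase on the endo path, -49.5 kcal/mol, and that on the exo path, -49.5 kcal/mol, are about the same.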